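Which bonds change in this ring opening, and what barrier and what margin belong to it? As drawn, `N#CC[C@H:1]1[CH2:4][CH:9]=[N:5]1>>N#CC/[CH:1]=[N:5]\[CH:9]=[CH2:4]` has a cyanomethyl group and one hydrogen on C1, two hydrogens on C4 and one hydrogen on C9. As drawn, from left to right, this step is a four-electron ring opening of a 1-azetine.

The reactant is a four-membered ring of three carbons and one nitrogen. C1 is the saturated ring carbon bonded to N5 and to C4, and it is the one stereocentre of the molecule. C4 is a ring methylene between C1 and C9. C9 carries the double bond to N5. N5 bears no hydrogen and no substituent: its two ring bonds go to C9 and C1. The cyano group stands one methylene away from C1, outside the ring; none of its atoms is labelled, and it is drawn unchanged on both sides. No formal charge is drawn on any atom, and one molecule gives one molecule of the same atoms.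

Four bonds change. C4-C1 breaks, and no bond forms between atoms that were apart. C4-C9 rises to a double bond. N5-C1 rises to a double bond. C9-N5 drops to a single bond.

The product is an open chain. C1 now bears its hydrogen, the cyanomethyl group and the new double bond to N5, and the stereocentre is gone. C4 is now a terminal methylene on C9. Across the double bond C1-N5, the cyanomethyl group and C9 are drawn on the same side.

In this class one molecule passes through the saddle point; level, geometries and harmonic frequencies: B3LYP-D3(BJ)/def2-SVP, gas phase; both barriers count from the reactant at its lowest located minimum. Vibrations keep half a quantum each even at absolute zero: the zero-point energy; its change on the way to the saddle point goes into the barrier. This reaction's barrier: 38.8 kcal/mol in electronic energy, 37.0 kcal/mol with zero-point energy; the correction is -1.8 kcal/mol. 329 reactions of the class are counted: their median correction is -1.8 kcal/mol, and four of five run from -2.1 kcal/mol to -1.5 kcal/mol. For a further reaction of the class: its electronic barrier less 1.8 kcal/mol, margin 0.3 kcal/mol: enough in at least four of five counted reactions. 38.8 kcal/mol less 1.8 kcal/mol leaves 37.0 kcal/mol; computed: 37.0 kcal/mol; the gap, 0.0 kcal/mol, lies inside the margin.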